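Which bonds have to be made and broken in `C[CH:4]=[N+:1]=[N-:2].CN(C)C(=O)C[C:6]#[CH:5]>>CN(C)C(=O)C[C:6]1=[CH:5][C@@H:4](C)[N:1]=[N:2]1`, and what stands at the reacting atoms?

As drawn, from left to right, this step is a 1,3-dipolar cycloaddition of a diazo compound to an alkyne.

C4-C5 and N2-C6 are the two bonds that have to be made, and they are the new bonds of the product side; no bond is broken outright. C4-N1 drops to a single bond. C5-C6, the triple bond of the alkyne, is a double bond on the product side.

On the left stand two molecules. The diazo compound is a chain of three atoms, C4, N1 and N2, joined by two double bonds, with a formal positive charge on N1 and a formal negative charge on N2. C4 carries a methyl group and one hydrogen. The alkyne is terminal: C5 carries a hydrogen, and C6 carries a methylene group that leads to the carbonyl carbon of a dimethylamide group.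

On the right stands one molecule with a five-membered ring, running through C6, C5, C4, N1 and N2, with a double bond between N1 and N2 and no formal charge on either nitrogen. C4 is a ring carbon with four different groups, drawn in one configuration.

Reaction energies are differences between the separate, relaxed molecules of the two sides; the two levels differ in how the energy is computed, not in the structures: the geometries are those of B3LYP-D3(BJ)/def2-SVP; the comparison is of electronic energies in the gas phase.

This step's reaction energy reads -58.7 kcal/mol at B3LYP-D3(BJ)/def2-SVP and -60.4 kcal/mol at ωB97M-V/def2-TZVP: the reaction energy shifts by -1.7 kcal/mol.

Among the 479 steps counted for this class, the shift has its median at -2.4 kcal/mol; -4.2 kcal/mol to -0.6 kcal/mol holds eight of ten; this step, one of those counted, lies inside that span.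

For a further step in this class, take 2.4 kcal/mol off its reaction energy at B3LYP-D3(BJ)/def2-SVP to estimate the one at ωB97M-V/def2-TZVP, give or take 1.8 kcal/mol (how far that span reaches from its median); it is the shift's spread that the margin measures: how near either level comes to the true value is another matter.

For this step the rule yields -58.7 kcal/mol less 2.4 kcal/mol, that is -61.1 kcal/mol; the calculation at ωB97M-V/def2-TZVP has -60.4 kcal/mol; the two values lie 0.7 kcal/mol apart, inside the margin.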